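What changes between the labelled atoms in `COC(OC)/C(C)=[C:9]1/[CH2:2][C:3](=O)[O:7]1>>COC(OC)C(C)=[C:9]=[O:7].O=[C:3]=[CH2:2]`, and what barrier does the step have? C9 carries an exocyclic double bond to a carbon that holds a methyl group and a dimethoxymethyl group. That dimethoxymethyl carbon bears one hydrogen and two methoxy groups, and it stands two bonds from C9. C2 is a methylene carbon with two hydrogens, C3 is a carbonyl carbon with its own oxygen outside the ring, and O7 is the ring oxygen, bonded to C3 and C9. The step drawn here, read from left to right, is a [2+2] cycloreversion of a 4-alkylidene beta-lactone to two ketenes.

The reactant `COC(OC)/C(C)=[C:9]1/[CH2:2][C:3](=O)[O:7]1` holds a four-membered ring of C9, C2, C3 and O7, taken in that order. O7 links the carbonyl carbon C3 to the alkene carbon C9, so this one oxygen is the ester oxygen of the lactone and also the oxygen on the carbon-carbon double bond. All the substitution beyond the ring lies on the side of C9. Read around the ring, the four bonds are C2-C9, C2-C3, C3-O7 and O7-C9. Two bonds break, C2-C9 and C3-O7, and they stand opposite each other in the ring. The other two ring bonds stay, and each rises to a double bond: C2-C3 and O7-C9. The new molecules are two ketenes. In `[CH2:2]=[C:3]=O`, C3 now bears two double bonds, one to C2 and one to its carbonyl oxygen. In `COC(OC)C(C)=[C:9]=[O:7]`, C9 now bears two double bonds, one to O7 and one to the carbon with the methyl and dimethoxymethyl groups.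

Both barriers are electronic energies in the gas phase, counted from the reactant at its lowest located minimum, on geometries from B3LYP-D3(BJ)/def2-SVP. From M06-2X/def2-TZVP to ωB97M-V/def2-TZVP this step's barrier goes from 52.5 kcal/mol to 53.1 kcal/mol: by +0.6 kcal/mol. For that change the class's median is +0.5 kcal/mol over 55 steps computed alike; eight of ten lie between +0.1 kcal/mol and +1.0 kcal/mol; this step lies inside that span. A small median move, +0.5 kcal/mol: what counts on a next step of this class computed alike is the allowance, 0.5 kcal/mol around the barrier at M06-2X/def2-TZVP with the median added: it held in eight of ten or more of these steps. For this step too the sum came within the allowance: 53.0 kcal/mol, 0.1 kcal/mol from its barrier at ωB97M-V/def2-TZVP; without the median added the miss is 0.6 kcal/mol; this step is one of the 55 steps counted.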